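The diazo compound `CC[C:8](C(=O)OC)=[N+:6]=[N-:2]` has an ethyl group and a methyl ester group on C8. C8 is joined to N6, and N6 to the terminal N2. The alkyne `FC(F)(F)[C:9]#[CH:3]` has a hydrogen on C3 and the trifluoromethyl group on C9. No group sits on N2, and none sits on N6.

Which bonds can form? The diazo unit offers C8 and N2 as its two ends, the alkyne offers C3 and C9, and two pairings are possible. The substituted carbon at carbon path joins C8 to C9 and N2 to C3: `CC[C:8](C(=O)OC)=[N+:6]=[N-:2].FC(F)(F)[C:9]#[CH:3]>>CC[C@:8]1(C(=O)OC)[N:6]=[N:2][CH:3]=[C:9]1C(F)(F)F`. The substituted carbon at nitrogen path joins C8 to C3 and N2 to C9: `CC[C:8](C(=O)OC)=[N+:6]=[N-:2].FC(F)(F)[C:9]#[CH:3]>>CC[C@:8]1(C(=O)OC)[N:6]=[N:2][C:9](C(F)(F)F)=[CH:3]1`. Each pairing forms two new bonds, and C8, N6, N2, C3 and C9 close a five-membered ring. C8-N6 drops to a single bond and C3-C9 to a double bond in both. The trifluoromethyl group ends up on a ring carbon bonded to C8 in `CC[C@:8]1(C(=O)OC)[N:6]=[N:2][CH:3]=[C:9]1C(F)(F)F` and on a ring carbon bonded to N2 in `CC[C@@]1(C(=O)OC)C=C(C(F)(F)F)N=N1`.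

Which pairing should the structures pick out? From the structures the forecaster reasoned that C8 would be the nucleophilic end of the dipole and N2 the electrophilic end. It reasoned that the trifluoromethyl group would polarize the empty orbital of the alkyne toward C3. C3 should then be the natural site of attack, and C9 should be the poorer one. The forecaster argued that the main orbital interaction would pair C8 with C3 and leave N2 to bond with C9. Size should point the same way, with C9 and its trifluoromethyl group kept away from the substituted C8 and set beside the small N2. The forecaster expected that the substituted carbon at nitrogen path would have the lower barrier.

Unless something else is named, an energy here is an electronic energy at ωB97M-V/def2-TZVP on geometries from B3LYP-D3(BJ)/def2-SVP in the gas phase, and a barrier is counted from the separated molecules. The blind forecast that the substituted carbon at nitrogen path would have the lower barrier does not hold: the barrier in electronic energy above the separated molecules at ωB97M-V/def2-TZVP//B3LYP-D3(BJ)/def2-SVP in the gas phase on the substituted carbon at nitrogen path, 12.5 kcal/mol, and that on the substituted carbon at carbon path, 13.3 kcal/mol, are about the same.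

What do the two transition states look like? In each of them the reacting atoms form a ring of five atoms, and in each the ester carbonyl group is s-trans to the C8-N6 bond. Charges are IAO charges and bond orders are Wiberg bond orders in the IAO basis, at B3LYP-D3(BJ)/def2-SVP.

How far have the new bonds come on the carbon path? C8-C9 has covered 28% of the way to its product bond order at the transition state of the substituted carbon at carbon path, and N2-C3 has covered 27% of the way to its product bond order. C8-C9 and N2-C3 are about equally far along at the transition state of the substituted carbon at carbon path.

And on the nitrogen path? C8-C3 has covered 31% of the way to its product bond order at the transition state of the substituted carbon at nitrogen path, and N2-C9 has covered 23% of the way to its product bond order. For the position of the saddle points along the way, the transition state is early in both paths.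

How far apart do the two barriers stand? Both paths start from the same two molecules. The barrier in electronic energy above the separated molecules at ωB97M-V/def2-TZVP//B3LYP-D3(BJ)/def2-SVP in the gas phase of the substituted carbon at carbon path and that of the substituted carbon at nitrogen path lie 0.8 kcal/mol apart, which counts as about the same. The substituted carbon at nitrogen path and the substituted carbon at carbon path lie too close to name a winner.

What does the charge show at the two saddle points? The ends of the diazo unit come up for comparison here: the two paths are about the same in the charge on C8 and the charge on N2, all at the transition state.

The alkyne carbons are the atoms left to look at. One path shows -0.18 e on C3 at the transition state of the substituted carbon at nitrogen path beside -0.13 e on C9. The other shows -0.17 e on C3 at the transition state of the substituted carbon at carbon path beside -0.14 e on C9.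

What lies at the end of each path? The two products share their ring and differ in where the trifluoromethyl group stands on it. For the energy released in reaching them, the reaction energy in electronic energy between the separate, relaxed molecules of the two sides at ωB97M-V/def2-TZVP//B3LYP-D3(BJ)/def2-SVP in the gas phase on the substituted carbon at nitrogen path, -52.8 kcal/mol, and that on the substituted carbon at carbon path, -53.1 kcal/mol, are about the same.

One question remains: what do the energies from the geometry optimisations themselves give? Here the barrier in electronic energy above the separated molecules at B3LYP-D3(BJ)/def2-SVP in the gas phase on the substituted carbon at nitrogen path, 9.4 kcal/mol, and that on the substituted carbon at carbon path, 8.5 kcal/mol, are about the same.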